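This case opens with a forecast made blind, and its limits are worth stating plainly. The structures, the bonds that change, the level, the medium and the questions put were in view; no number of the calculation was.

The reaction as drawn is `CCC/[N:1]=[C:9](\C)[CH:7]=[C:3](C)[CH3:5]>>CCC[NH:1]/[C:9](C)=[CH:7]\[C:3](C)=[CH2:5]`.

As drawn, from left to right, this step is a [1,5] sigmatropic shift of hydrogen from a methyl group, cis to the imine carbon and facing the lone pair of nitrogen, to the nitrogen of a 1-azadiene, giving a dienamine.

The drawing can be read directly. The chain runs from C5 through C3, C7 and C9 to N1. C5 is a methyl carbon on C3, another methyl group stands on C3 and one on C9, and N1 carries the propyl group. H5-C5 breaks and H5-N1 forms. In the same step C5-C3 and C7-C9 rise to double bonds, while C3-C7 and C9-N1 drop to single bonds. The drawing gives no height for this change, no length for either bond to H5 and no place for the saddle point along the path. Those three questions were left to reasoning.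

The forecaster reasoned that the hydrogen must bridge two atoms separated by three intervening centres. It expected a nitrogen terminus to accept hydrogen better than a carbon terminus would, and it thought this should lower the barrier somewhat. The forecaster mistook the C5 methyl group, which is allylic, for an unactivated one, and judged that taking a hydrogen from it should still cost a great deal. The forecaster reasoned that an imine double bond would be traded for an enamine arrangement with extended conjugation. It expected the step to be close to thermoneutral, and it reasoned that the transition state should lie roughly midway along the path. The forecaster expected H5-C5 to be stretched well beyond its normal length. It thought H5-N1 should be a little shorter than that, since the equilibrium length of that bond would be the shorter of the two.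

The computed surface can now be taken up, beginning with the height of the step. Unless something else is named, barriers are counted from the minimum at the reactant end of the path and given in electronic energy, in the gas phase, at ωB97X-D/def2-TZVP//B3LYP-D3(BJ)/def2-SVP. With the saddle point and the minima on both sides kept as optimised at B3LYP-D3(BJ)/def2-SVP, the barrier in electronic energy above the minimum at the reactant end of the path in the gas phase comes to 23.6 kcal/mol at B3LYP-D3(BJ)/def2-SVP, 27.3 kcal/mol at B3LYP-D3(BJ)/6-31G(d), 25.2 kcal/mol at B3LYP-D3(BJ)/def2-TZVP, 27.6 kcal/mol at ωB97M-V/def2-TZVP and 26.7 kcal/mol at ωB97X-D/def2-TZVP. The blind forecast of 34.0 kcal/mol for the barrier in electronic energy above the minimum at the reactant end of the path at ωB97X-D/def2-TZVP//B3LYP-D3(BJ)/def2-SVP in the gas phase lies 7.3 kcal/mol over the calculated value.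

Beside the barrier stands a 2.2 kcal/mol reaction energy in electronic energy between the minima at the two ends of the path at ωB97X-D/def2-TZVP//B3LYP-D3(BJ)/def2-SVP in the gas phase. What of a surrounding medium? At B3LYP-D3(BJ)/def2-SVP, in electronic energy, the SMD (solvation model based on density) continuum model of acetonitrile in place of the gas phase moves the barrier, counted from the reactant at its lowest located minimum, by 0.3 kcal/mol: the two values count as about the same.

The geometry comes next, and the saddle point carries a single imaginary frequency of 1765i cm-1. The carbon side of the moving hydrogen is the place to begin. The optimised structures have an H5-C5 distance of 1.10 Å at the reactant end of the path and an H5-C5 distance of 1.40 Å at the transition state. The forecast of 1.40 Å for H5-C5 is exactly the calculated value and counts as a hit.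

The nitrogen side is read in the same way. Here the path offers an H5-N1 distance of 1.02 Å at the product end of the path and an H5-N1 distance of 1.32 Å at the transition state. The forecast of 1.33 Å for H5-N1 is 0.01 Å longer than the calculated value and counts as a hit.

Lengths describe only the two bonds to the hydrogen, and the chain needs another measure. By bond order is meant the Wiberg bond order in the IAO basis, by charge the IAO charge, at B3LYP-D3(BJ)/def2-SVP. The two bonds to H5 show a bond order of 0.45 for H5-N1 at the transition state and a bond order of 0.45 for H5-C5. Along the chain the calculation has a bond order of 1.31 for C5-C3 and a bond order of 1.30 for C7-C9. The two bonds drawn double in the reactant show a bond order of 1.46 for C3-C7 and a bond order of 1.51 for C9-N1.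

The charges are best set beside the reactant values, atom by atom. For the migrating atom the calculation has H5 with a charge of 0.16 e at the reactant end of the path and H5 with a charge of 0.21 e at the transition state. The carbon end shows C5 with a charge of -0.39 e at the reactant end of the path and C5 with a charge of -0.47 e at the transition state. The nitrogen end shows N1 with a charge of -0.32 e at the reactant end of the path and N1 with a charge of -0.29 e at the transition state.

How far have the two bonds to the hydrogen come? H5-N1 has covered 50% of the way to its product bond order, and H5-C5 has covered 53% of the way to its product bond order. The two forming and breaking bonds have made 52% of their change in bond order on average, with a synchronicity of 0.97 at the transition state. The motion of the saddle point can be read as well: H5-N1 makes up 52% of the stretching of the two forming and breaking bonds in the imaginary mode, and H5-C5 makes up 48% of the stretching of the two forming and breaking bonds in the imaginary mode. H5-C5 and H5-N1 are about equally far along at the transition state. The path has a single stage. The blind forecast that the transition state would be central holds: the saddle point is central.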